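The forecaster thought first of two cumulenes that would join in a polar way to close a ring of four atoms. The structures are `C=C=N` and `N=C=O`, and the whole change is `N=[C:5]=[CH2:6].N=[C:8]=[O:9]>>[H]/N=[C:5]1\[O:9]/[C:8](=N/[H])[CH2:6]1`. In the names used from now on, partner A is `[CH2:6]=[C:5]=N`, which bears C5 and C6, and partner B is `N=[C:8]=[O:9]`, which bears C8 and O9. Two new bonds are drawn in the product `[H]/N=[C:5]1/[CH2:6]/[C:8](=N\[H])[O:9]1`. C6-C8 forms between the methylene carbon and the central carbon of the other molecule. C5-O9 forms between the remaining central carbon and the oxygen.

The forecaster reasoned that the nitrogen lone pair of the first molecule should push electron density onto C6, and that C5 would be the electrophilic site. It reasoned that C8 should be strongly electrophilic since it is flanked by oxygen and nitrogen, and that O9 would be only a weak nucleophile. The attack of C6 on C8 was therefore expected to come first, with charge separation building up before the oxygen would close onto C5. On the lengths, the forecaster argued that the carbon-carbon contact should be the tighter of the two at the saddle point, and that the carbon-oxygen contact would still be clearly longer.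

For the height of the climb, the forecaster argued that both cumulenes would have to bend at their central atoms. It reasoned that the poor nucleophile oxygen should give the second bond a weak say at the saddle point, and that no substituents would be there to stabilise the developing charges. As to the position on the path, the forecaster judged that the uneven state of the two bonds and the bending already done should place the saddle point in the middle.

Now the calculation. The geometry of the saddle point comes out with 1.73 Å for C6-C8 and 2.22 Å for C5-O9 at the transition state. At the far end stand C6-C8 at 1.53 Å at the product end of the path and C5-O9 at 1.40 Å. How much bonding these distances carry is a matter of bond orders, and the bond orders are of Wiberg's kind, in the IAO basis, at B3LYP-D3(BJ)/def2-SVP. The calculation gives a bond order of 0.65 for C6-C8 at the transition state and a bond order of 0.15 for C5-O9. By the same count, C6-C8 has covered 67% of the way to its product bond order, while C5-O9 has covered 16% of the way to its product bond order. As an average, the two forming bonds have made 41% of their change in bond order on average. On the course of the path, the path runs in one stage, and along the path C5-O9 lags behind C6-C8.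

The bending of the two molecules has a price, and energies need a convention: what follows is electronic energy at ωB97M-V/def2-TZVP on geometries from B3LYP-D3(BJ)/def2-SVP in the gas phase wherever nothing else is named, with each barrier counted from the complex of the two partners. According to the calculation, the electronic distortion energy of partner A at B3LYP-D3(BJ)/def2-SVP in the gas phase, 15.3 kcal/mol, is smaller than that of partner B, 30.6 kcal/mol. Against this cost the calculation sets an electronic interaction energy of -11.6 kcal/mol between the two distorted partners at the transition state at B3LYP-D3(BJ)/def2-SVP in the gas phase. For the climb itself the calculation gives a barrier of 39.0 kcal/mol in electronic energy above the complex of the two partners at ωB97M-V/def2-TZVP//B3LYP-D3(BJ)/def2-SVP in the gas phase. The step ends with a reaction energy of -6.5 kcal/mol in electronic energy between the minima at the two ends of the path at ωB97M-V/def2-TZVP//B3LYP-D3(BJ)/def2-SVP in the gas phase.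

The verdicts follow item by item. On the carbon-carbon distance, the blind forecast of 2.00 Å for C6-C8 at the transition state came out 0.27 Å too long. On the carbon-oxygen distance, the forecast of 2.45 Å for C5-O9 came out 0.23 Å too long. On the energy, the blind forecast of 31.0 kcal/mol for the barrier in electronic energy above the complex of the two partners at ωB97M-V/def2-TZVP//B3LYP-D3(BJ)/def2-SVP in the gas phase came out 8.0 kcal/mol too low. On the place along the path, the blind forecast that the transition state would be central holds: the transition state is central.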